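`O=c1o[cH:8][cH:6][cH:1][cH:9]1.CC(C)/[CH:2]=[CH:4]/C>>CC(C)[C@@H:2]1[C@H:9]2C(=O)O[C@H:8]([CH:6]=[CH:1]2)[C@H:4]1C`

`O=c1o[cH:8][cH:6][cH:1][cH:9]1.CS(=O)(=O)/[CH:2]=[CH:4]/C>>CS(=O)(=O)[C@H:2]1[C@@H:9]2C(=O)O[C@@H:8]([CH:6]=[CH:1]2)[C@@H:4]1C`

Each of the two reactions drawn here, read from left to right, is a Diels-Alder reaction of a 2-pyrone with an alkene.

The one change between the two structures sits on the alkene: the isopropyl member has an isopropyl group on C2, bonded through its central carbon, and the methylsulfonyl member has a methylsulfonyl group there, bonded through sulfur. In both alkenes, C4 carries a methyl group. The other partner is the same pyrone in both reactions, a six-membered ring of five carbons and one oxygen. Its carbonyl carbon stands between the ring oxygen and C9, and C8 is bonded to the ring oxygen on the other side. The four carbons C8, C6, C1 and C9 make up the diene.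

In both members, two bonds form: C9-C2 and C8-C4. No bond breaks as drawn. C2-C4 drops to a single bond, C9-C1 and C6-C8 each drop to a single bond, and C1-C6 rises to a double bond. The changed group therefore sits directly on a reacting atom, one that gains a new bond. Each product is a bridged bicyclic lactone: C8 and C9 are the bridgeheads, joined by three two-atom bridges, namely the lactone unit, C1-C6 and C2-C4.

The zero of both barriers is the separated molecules; all barriers here are electronic energies from one level, B3LYP-D3(BJ)/def2-SVP; no structure is optimised anew in the solvent model: the geometries are the gas-phase ones; two barriers that lie 1.0 kcal/mol or less apart count as too close to call.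

In the gas phase the barrier is 18.3 kcal/mol for the isopropyl member and 11.5 kcal/mol for the methylsulfonyl member; between the two lies a gap of 6.8 kcal/mol, the methylsulfonyl member being the lower.

The isopropyl member's barrier stands at 18.3 kcal/mol and the methylsulfonyl member's at 13.0 kcal/mol in a conductor-like polarizable continuum model of toluene: the methylsulfonyl member has the lower barrier, by 5.3 kcal/mol.

The barriers move by 0.0 kcal/mol for the isopropyl member and by +1.5 kcal/mol for the methylsulfonyl member between the gas phase and the conductor-like model of toluene; taken as the methylsulfonyl member's barrier less the isopropyl member's, the gap is -6.8 kcal/mol in the gas phase and -5.3 kcal/mol in the conductor-like model of toluene, a move of 1.5 kcal/mol.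

Taking the counted pairs of the class together, 178 pairs of 125 reactions, a barrier's move has a median size of 0.3 kcal/mol, a gap's move one of 0.3 kcal/mol, and eight of ten gaps move by no more than 0.6 kcal/mol; 128 of the pairs have a gap that is called in the gas phase: in the conductor-like model of toluene the order is kept in 120 of these, turned round in none and too close to call in 8; the count takes in this pair too.

Should a further pair of this class come up, the gap in the conductor-like model of toluene is usually found within 0.6 kcal/mol of the gap in the gas phase; a single barrier moves no further here than a gap: 0.3 kcal/mol in the median against 0.3 kcal/mol; none of these numbers says how accurate the continuum model is.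

For this pair the gap's move is 1.5 kcal/mol: beyond the 0.6 kcal/mol that covers eight cases of ten; the pair's order holds: the methylsulfonyl member has the lower barrier in the gas phase and in the conductor-like model of toluene.

How often such an estimate holds was counted on some computed cases of the class; for further cases it may hold less often.

On the same geometries the more reliable ωB97M-V/def2-TZVP gives gas-phase barriers of 22.3 kcal/mol for the isopropyl member and 18.8 kcal/mol for the methylsulfonyl member.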